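In `CC(C)O[C:4]([O:6][CH2:1][CH:8]=[CH2:9])=[CH2:3]>>CC(C)O[C:4](=[O:6])[CH2:3][CH2:9][CH:8]=[CH2:1]` the bond to make is C3-C9 and the bond to break is O6-C1. As drawn, from left to right, this step is a Claisen-type [3,3]-sigmatropic rearrangement of an allyl vinyl or allyl aryl ether, sulfide or amine. The reactant, `[CH2:9]=[CH:8][CH2:1][O:6][C:4](=[CH2:3])OC(C)C`, is built around C4. This carbon carries three things: a terminal methylene, C3, joined to it by a double bond; an isopropoxy group through one oxygen; and, through the other oxygen, O6, an allyl group. That allyl group runs from C1, the methylene on O6, through C8, which bears one hydrogen, to C9, the terminal methylene of its double bond. The molecule therefore has two carbon-carbon double bonds, C3-C4 and C8-C9, and the chain that links them runs through C4, O6, C1 and C8. The two carbons that have to meet are C3 and C9, each a methylene end with two hydrogens and no substituent. The isopropoxy group stays on C4 and has no bond that changes. Four other bonds change their order in the same step. C4-O6 rises to a double bond, and C3-C4 drops to a single bond. C1-C8 rises to a double bond, and C8-C9 drops to a single bond. At the saddle point the reacting atoms C1, O6, C4, C3, C9 and C8 form a ring of six atoms, in the shape of a boat. The product, `[CH2:1]=[CH:8][CH2:9][CH2:3][C:4](=[O:6])OC(C)C`, is an open-chain ester: C4 now bears the carbonyl oxygen O6 beside the isopropoxy group, the new C3-C9 bond joins two methylene carbons, and C8 and C1 make up a terminal vinyl group at the end of the chain. Geometries from B3LYP-D3(BJ)/def2-SVP; on them electronic energies in the gas phase, barriers from the reactant at its lowest located minimum. Between M06-2X/def2-TZVP and ωB97M-V/def2-TZVP this step's barrier moves by -1.1 kcal/mol: from 27.9 kcal/mol to 26.8 kcal/mol. Its class, 2,091 steps computed alike, has a median of -1.1 kcal/mol for that change, with eight of ten from -1.6 kcal/mol to -0.2 kcal/mol: this step lies inside that span. In eight of ten or more of these steps the class's median, added to the barrier at M06-2X/def2-TZVP, gave the barrier at ωB97M-V/def2-TZVP to within 0.9 kcal/mol: on a next step of the class computed alike allow for that much. Tried on this step: 26.8 kcal/mol expected, 26.8 kcal/mol found at ωB97M-V/def2-TZVP: off by 0.0 kcal/mol, inside the allowance.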